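`F[C:4]([CH:1]=[CH2:3])=[CH2:2].COC(=O)[CH:5]=[CH2:9]`

Let us start with the ring in which the bonds change: at the saddle point the reacting atoms C1, C4, C2, C5, C9 and C3 close a ring of six atoms. On the board we have the diene `F[C:4]([CH:1]=[CH2:3])=[CH2:2]`, in its s-cis form, and the acrylate `COC(=O)[CH:5]=[CH2:9]`. The fluorine stands on C4, the ester group on C5. Two bonds form: C3-C9 is a new bond, and C2-C5 is a new bond. Within the diene, C3-C1 drops to a single bond and C4-C2 drops to a single bond, while C1-C4 rises to a double bond. In the acrylate, C9-C5 drops to a single bond. The product is `COC(=O)[C@@H:5]1[CH2:9][CH2:3][CH:1]=[C:4](F)[CH2:2]1`, a cyclohexene in which the carbon with the ester group stands next to C2, one methylene away from the carbon with the fluorine. The approach we are looking at is the exo one.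

The saddle point and the minima on both sides were optimised at B3LYP-D3(BJ)/def2-SVP, and every other level is a single point on those structures. Before any energy goes on the board we fix our convention: barriers are counted from the separated molecules; unless something else is named they are given in electronic energy, in the gas phase, at B3LYP-D3(BJ)/def2-SVP.

How high is the climb at the level of the geometries, and what does the step give back? The calculation finds a barrier of 12.1 kcal/mol in electronic energy above the separated molecules at B3LYP-D3(BJ)/def2-SVP in the gas phase. Alongside it stands a -46.6 kcal/mol reaction energy in electronic energy between the separate, relaxed molecules of the two sides at B3LYP-D3(BJ)/def2-SVP in the gas phase.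

What does the number become once the basis set is exchanged and the name in front stays? We write down a barrier of 15.2 kcal/mol in electronic energy above the separated molecules at B3LYP-D3(BJ)/def2-TZVP//B3LYP-D3(BJ)/def2-SVP in the gas phase. As for the shift, set against B3LYP-D3(BJ)/def2-SVP, B3LYP-D3(BJ)/def2-TZVP//B3LYP-D3(BJ)/def2-SVP raises the barrier, counted from the separated molecules, by 3.2 kcal/mol, both in electronic energy in the gas phase. The reaction energy here is a -38.5 kcal/mol reaction energy in electronic energy between the separate, relaxed molecules of the two sides at B3LYP-D3(BJ)/def2-TZVP//B3LYP-D3(BJ)/def2-SVP in the gas phase.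

Now we keep that basis set and go through the other names. For the next one we obtain a barrier of 12.1 kcal/mol in electronic energy above the separated molecules at PBE0-D3(BJ)/def2-TZVP//B3LYP-D3(BJ)/def2-SVP in the gas phase. Set against B3LYP-D3(BJ)/def2-SVP, PBE0-D3(BJ)/def2-TZVP//B3LYP-D3(BJ)/def2-SVP moves the barrier, counted from the separated molecules, by 0.0 kcal/mol, which counts as about the same, both in electronic energy in the gas phase.

Then comes a barrier of 17.4 kcal/mol in electronic energy above the separated molecules at M06-2X/def2-TZVP//B3LYP-D3(BJ)/def2-SVP in the gas phase. Set against B3LYP-D3(BJ)/def2-SVP, M06-2X/def2-TZVP//B3LYP-D3(BJ)/def2-SVP raises the barrier, counted from the separated molecules, by 5.3 kcal/mol, both in electronic energy in the gas phase.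

Next on the board is a barrier of 18.6 kcal/mol in electronic energy above the separated molecules at ωB97M-V/def2-TZVP//B3LYP-D3(BJ)/def2-SVP in the gas phase. Set against B3LYP-D3(BJ)/def2-SVP, ωB97M-V/def2-TZVP//B3LYP-D3(BJ)/def2-SVP raises the barrier, counted from the separated molecules, by 6.5 kcal/mol, both in electronic energy in the gas phase.

One entry remains, with the basis set of the geometries again, and it comes out as a barrier of 16.1 kcal/mol in electronic energy above the separated molecules at ωB97X-D/def2-SVP//B3LYP-D3(BJ)/def2-SVP in the gas phase. Set against B3LYP-D3(BJ)/def2-SVP, ωB97X-D/def2-SVP//B3LYP-D3(BJ)/def2-SVP raises the barrier, counted from the separated molecules, by 4.0 kcal/mol, both in electronic energy in the gas phase.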